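Take the step `C=[N:9]/[CH:7]=[C:1](/O)[C:8]#N>>O[C:1]#[CH:7].C=[N:9][C:8]#N` and read off what sits at its reacting atoms: C1 bears a hydroxyl group and, through C8, a cyano group, while C7 bears one hydrogen and N9, and N9 carries a methylene end on its double bond. The bonds that change in this step: a carbon-nitrogen bond forms, a carbon-carbon bond breaks, a carbon-nitrogen bond breaks and a carbon-carbon double bond becomes a triple bond; the members of its class, steps that start from one molecule, drawn from a public data set and recomputed here, share this pattern. Membership goes by the changing bonds and by which of them share an atom, not by what else the molecule bears; the largest member has 10 non-hydrogen atoms.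

What is the reactant, then? It is one open chain, an enol whose double bond C1-C7 links the carbon with the hydroxyl and cyano groups to the carbon with the imine nitrogen. As drawn, N9 and C8 stand on the same side of that double bond, and the hydroxyl group stands on the opposite side from N9. Which bonds change? C1-C8 breaks, and the cyano group leaves C1. C7-N9 breaks, and the imine nitrogen leaves C7. N9-C8 forms, and the cyano group now sits on the nitrogen. What shape do the reacting atoms take on the way? At the saddle point, C1, C7, N9 and C8 form a ring of four atoms. And what comes out? There are two molecules. In hydroxyacetylene, `[CH:7]#[C:1]O`, C1-C7 rises to a triple bond, with the hydroxyl group on C1 and the hydrogen on C7. In the cyano imine, `C=[N:9][C:8]#N`, N9 bears the methylene end and the new cyano group.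

Geometries from B3LYP-D3(BJ)/def2-SVP; on them electronic energies in the gas phase, barriers from the minimum at the reactant end of the path. +5.5 kcal/mol: by so much this step's barrier moves from B3LYP-D3(BJ)/def2-SVP, 86.0 kcal/mol, to ωB97M-V/def2-TZVP, 91.5 kcal/mol. Eight of ten of the 56 steps of its class computed alike show a move between -3.4 kcal/mol and +5.5 kcal/mol, with a median of +0.5 kcal/mol: this step lies at the upper edge of that span. A small median move, +0.5 kcal/mol: the allowance is what to mind; the barrier at ωB97M-V/def2-TZVP of a next step computed alike is estimated by its barrier at B3LYP-D3(BJ)/def2-SVP with the class's median added, give or take 5.0 kcal/mol: it held in eight of ten or more of these steps. If nothing is added, this step's barrier at B3LYP-D3(BJ)/def2-SVP is 5.5 kcal/mol off the one at ωB97M-V/def2-TZVP; the class's median added gives a sum of 86.5 kcal/mol, 5.0 kcal/mol away: within the allowance. This step is itself among the 56 steps counted.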